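`C[Si:1](C)(C)[C@@H:7]1[CH:2]=[CH:5][CH:4]=[C:6]1F`

Note to self, read the drawing first. On C7 sit a trimethylsilyl group and a hydrogen; on C6, the ring neighbour of C7, sits a fluorine. The reaction as drawn: `C[Si:1](C)(C)[C@@H:7]1[CH:2]=[CH:5][CH:4]=[C:6]1F>>C[Si:1](C)(C)[C@:6]1(F)[CH:7]=[CH:2][CH:5]=[CH:4]1`. As drawn, from left to right, this step is a [1,5]-sigmatropic shift of a silyl group around a cyclopentadiene ring.

The reactant is a five-membered carbon ring with two double bonds. Going round it from the carbon that bears silicon: C7 is joined to C2, C2 is double-bonded to C5, C5 is joined to C4, C4 is double-bonded to C6, and C6 is joined back to C7. So C7 is the one saturated ring carbon, with four single bonds: to Si1, to a hydrogen, to C2 and to C6. C6 is a diene carbon that carries fluorine and no hydrogen. C2, C5 and C4 each carry one hydrogen. Si1 carries three methyl groups, and all three stay on it.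

Now the bonds. Si1-C7 breaks. Si1-C6 forms. Inside the ring, C6-C4 drops to a single bond, and C5-C2 drops to a single bond. C7-C2 rises to a double bond, and C4-C5 rises to a double bond. New in the product: C6 is now the saturated ring carbon, bearing silicon and fluorine on the same atom, and C7 is now a diene carbon that bears only its hydrogen beyond its ring bonds.

Geometries from B3LYP-D3(BJ)/def2-SVP; on them electronic energies in the gas phase, barriers from the reactant at its lowest located minimum. This step's barrier is 17.7 kcal/mol at M06-2X/def2-TZVP and 18.8 kcal/mol at ωB97M-V/def2-TZVP: it moves by +1.1 kcal/mol. In its class, 212 steps computed alike, the same change comes to +1.0 kcal/mol in the median and to between +0.7 kcal/mol and +1.1 kcal/mol in eight of ten: this step lies at the upper edge of that span. Add the class's median to a barrier at M06-2X/def2-TZVP: in eight of ten or more of these steps the sum lay within 0.3 kcal/mol of the barrier at ωB97M-V/def2-TZVP; on a next step of the class allow for as much. For this step too the sum came within the allowance: 18.7 kcal/mol, 0.1 kcal/mol from its barrier at ωB97M-V/def2-TZVP.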